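`CC(N)(C[CH:3](C)C)[C:4](C)=[O:9]>>CC1(N)C[C:3](C)(C)[C:4]1(C)[OH:9]`

As drawn, an open-chain amino ketone closes to a four-membered carbon ring that bears a hydroxyl group. The bonds that form are C3-C4 and O9-H3; the bond that breaks is C3-H3. The carbonyl group of the ketone ends as a carbon-oxygen single bond in the ring alcohol.

In e, and in the order reactant end of the path, transition state, product end, the named atoms bear these IAO charges, at B3LYP-D3(BJ)/def2-SVP: C3 -0.07, -0.07, 0.04; H3 0.11, 0.37, 0.34; O9 -0.41, -0.65, -0.54; C4 0.38, 0.32, 0.22.

O9 is the carbonyl oxygen of the acetyl group, and in the ring alcohol it is the hydroxyl oxygen. The calculation finds that at the transition state O9 is more negative than at the reactant end of the path, by 0.24 e, and than at the product end, by 0.11 e.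

H3 is the one hydrogen on the carbon that holds two methyl groups, and it ends on the oxygen. In the computed charges, on the way to the transition state H3 has become more positive by 0.26 e: the largest such shift among the named atoms.

The Wiberg bond orders (IAO basis, at B3LYP-D3(BJ)/def2-SVP) of the bonds that change, again at the reactant end of the path, the transition state and the product end: C3-C4 0.00, 0.44, 0.92; O9-H3 0.00, 0.27, 0.87; C3-H3 0.93, 0.22, 0.00; C4-O9 1.87, 1.09, 0.96.

H3 is bonded to carbon at one end of the path and to oxygen at the other, and both of these bonds lie in the ring of four reacting atoms at the transition state. By the computed orders, among the bonds that form or break the one furthest along at the transition state is C3-H3, which breaks, at 77% of its change in bond order; the one least far along is O9-H3, which forms, at 31%.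

The synchronicity at the transition state is 0.76: it is counted only over the bonds that form or break (C3-C4, O9-H3 and C3-H3), not over those that only change their order, and 1 would mean that all of them have gone through the same share of their change in bond order.

Reactant end of the path, transition state, product end: in that order, the sum of the Wiberg orders of the changing bonds that end at one atom: O9 (O9-H3 and C4-O9): 1.87, 1.36, 1.83, the transition state's the lowest of the three; H3 (O9-H3 and C3-H3): 0.93, 0.49, 0.87, the transition state's the lowest of the three.

Lowest at the transition state, by 0.10 or more against both ends, in 95, neither lowest nor highest by that much in 5, highest in 0: that is how the sum of the orders of an atom's changing bonds stands in every 100 named atoms, in the steps computed for this set as this one was, that have two or more such bonds and are more negative at the transition state than at either end of the path; O9 is among the 95 with the lowest sum at the transition state.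

For the closure of the four-membered ring with the passage of H3 to the oxygen, the calculation gives an 85.4 kcal/mol barrier in electronic energy above the minimum at the reactant end of the path at ωB97M-V/def2-TZVP//B3LYP-D3(BJ)/def2-SVP in the gas phase.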